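Notes to self on the fragmentation of `CON(C)CC#N`. The forecaster pictured a closed loop on first seeing the structures, and it reasoned that everything would happen in one motion around that loop. The loop can be read straight off the labelled drawing, `N#CC[N:9]([O:7][CH3:8])[CH3:1]`: H1 sits on the methyl carbon C1, C1 is bonded to N9, N9 to O7, O7 to the methoxy carbon C8, and C8 carries H8. That makes six reacting atoms. The bookkeeping is also plain from the drawing. C1-H1 breaks, C8-H8 breaks, N9-O7 breaks, and H8-H1 forms. C1-N9 rises to a double bond in `[CH2:1]=[N:9]CC#N`, and C8-O7 rises to a double bond in `C=O`. The third fragment is `[H][H]`. The cyanomethyl arm on N9 is carried along unchanged in the drawn structures.

Now the forecaster's route to a barrier. The forecaster reasoned that such a loss of dihydrogen should be demanding, because two strong bonds from carbon to hydrogen would have to be partly broken while the bond between the hydrogens would only be starting. It thought that the two new pi bonds would pay some of this back, and it thought that the weak bond between nitrogen and oxygen would make the cost smaller than in an all-carbon analogue. The forecaster concluded that the barrier should lie above those of ordinary ene processes but below homolytic scission. For the geometry, the forecaster expected the two hydrogens to be further apart than in free dihydrogen yet already clearly bonding. It expected the bond between nitrogen and oxygen to be substantially stretched. The forecaster pictured a saddle point that would lie midway between reactant and products in all the changing coordinates.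

On to the calculation, geometry before energy. The saddle point is a ring of six atoms, and it carries a single imaginary frequency of 1251i cm-1. Start with the new bond, where the optimised structure has H8-H1 at 0.97 Å at the transition state, against H8-H1 at 0.76 Å at the product end of the path. The blind forecast of 1.08 Å for H8-H1 at the transition state came out 0.11 Å too long, which counts as a hit.

Next the heavy-atom bond that has to go. The starting minimum has N9-O7 at 1.41 Å at the reactant end of the path, and at the top of the path one finds N9-O7 at 2.13 Å at the transition state. For this distance, the forecast of 1.92 Å for N9-O7 came out 0.21 Å too short.

The two bonds from carbon to hydrogen complete the set. They begin with C1-H1 at 1.11 Å at the reactant end of the path and C8-H8 at 1.10 Å. The saddle point shows C1-H1 at 1.34 Å at the transition state and C8-H8 at 1.36 Å. What actually moves in the imaginary mode is worth writing down: H8-H1 makes up 40% of the stretching of the four forming and breaking bonds in the imaginary mode, and N9-O7 makes up 1% of the stretching of the four forming and breaking bonds in the imaginary mode.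

How far has each bond come? A convention is needed here: by bond order is meant the Wiberg bond order in the IAO basis, by charge the IAO charge, at B3LYP-D3(BJ)/def2-SVP. Bond by bond, H8-H1 has covered 38% of the way to its product bond order at the transition state, and N9-O7 has covered 67% of the way to its product bond order. For the pair at carbon, C1-H1 has covered 50% of the way to its product bond order, and C8-H8 has covered 52% of the way to its product bond order. The two bonds that are heading for double show a C1-N9 bond order of 1.49 and a C8-O7 bond order of 1.49. Over the whole set, the four forming and breaking bonds have made 52% of their change in bond order on average. Along the path as a whole, along the path the bonds change in one stage. Where that puts the saddle point: the blind forecast that the transition state would be central holds: the saddle point is central.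

Charges, reactant beside saddle point, for the two atoms of the breaking heavy-atom bond. O7 carries a charge of -0.30 e on O7 at the reactant end of the path and then a charge of -0.41 e on O7 at the transition state. N9 carries a charge of -0.06 e on N9 at the reactant end of the path and then a charge of -0.17 e on N9 at the transition state.

Finally the energies. Convention once, for later reference: unless something else is named, an energy here is an electronic energy at ωB97M-V/def2-TZVP on geometries from B3LYP-D3(BJ)/def2-SVP in the gas phase, and a barrier is counted from the minimum at the reactant end of the path. End to end, the step comes with a 6.0 kcal/mol reaction energy in electronic energy between the minima at the two ends of the path at ωB97M-V/def2-TZVP//B3LYP-D3(BJ)/def2-SVP in the gas phase. The climb to the six-membered saddle point comes out as a barrier of 57.1 kcal/mol in electronic energy above the minimum at the reactant end of the path at ωB97M-V/def2-TZVP//B3LYP-D3(BJ)/def2-SVP in the gas phase. The blind forecast of 50.0 kcal/mol for the barrier in electronic energy above the minimum at the reactant end of the path at ωB97M-V/def2-TZVP//B3LYP-D3(BJ)/def2-SVP in the gas phase came out 7.1 kcal/mol too low.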